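`C[C@H:5]1C[N:2]=[CH:7][O:3]1`

What has to be made and what has to be broken? C5-N2 forms and C5-O3 breaks. That can be read directly off the two structures. The reactant is `C[C@H:5]1C[N:2]=[CH:7][O:3]1`. The product is `C[C@H:5]1C[N:2]1[CH:7]=[O:3]`. In the reactant C5 carries a methyl group and sits in a ring of five atoms, bonded to O3. O3 is bonded to C7, and C7 is drawn with a double bond to N2. In the product C5 is bonded to N2 in a ring of three atoms, and C7 hangs outside that ring as a formyl group on N2. N2-C7 drops to a single bond, and C7-O3 rises to a double bond. The reacting atoms C5, N2, C7 and O3 make up a ring of four atoms at the transition state.

The drawings leave several things open. Do the two bonds at C5 change in one motion or in sequence? Where on the path does the transition state lie? How high is it?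

None of this can be weighed until the terms are fixed. For what counts as a bond, the bond orders are of Wiberg's kind, in the IAO basis and the charges are IAO charges. For energies, unless something else is named, an energy here is an electronic energy at B3LYP-D3(BJ)/def2-SVP in the gas phase, and a barrier is counted from the minimum at the reactant end of the path.

Now walk from the reactant end. The thing to watch is C5, with O3 on one side and N2 on the other. How do the two contacts stand at the middle of the stretch? The calculation finds that 50% into the stretch of the path in which the bonds change, the electronic energy at B3LYP-D3(BJ)/def2-SVP in the gas phase stands at 52.6 kcal/mol above the minimum at the reactant end of the path; C5-N2 is 2.22 Å long (bond order 0.31), C5-O3 is 2.39 Å long (0.27).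

Is that the top? On this the calculation finds that the transition state comes at 58% of the stretch of the path in which the bonds change.

Beyond the top the same two distances at C5 are worth a second look, along with the energy. How does the contact to N2 stand there, and what remains of the contact to O3? By the calculation, 74% into the stretch of the path in which the bonds change, the electronic energy at B3LYP-D3(BJ)/def2-SVP in the gas phase stands at 49.5 kcal/mol above the minimum at the reactant end of the path; C5-N2 is 1.96 Å long (bond order 0.63), C5-O3 is 2.55 Å long (0.07).

That leaves the question of sequence, which needs a statement over the whole path. As for the order, along the path C5-N2 lags behind C5-O3.

Last, the height of the climb. For the path itself the calculation gives a barrier of 53.6 kcal/mol in electronic energy above the minimum at the reactant end of the path at B3LYP-D3(BJ)/def2-SVP in the gas phase. A sceptic asks what a second treatment gives on the same geometries, and there it is a barrier of 58.6 kcal/mol in electronic energy above the minimum at the reactant end of the path at ωB97M-V/def2-TZVP//B3LYP-D3(BJ)/def2-SVP in the gas phase.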